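Which bonds have to be made and broken in `FC(F)(F)O[C:5]1=[CH:7]CCC[C@@H:8]1[N:9]=[N+:2]=[N-:4]>>FC(F)(F)O[C:5]1=[CH:8]CCC[C@H:7]1[N:4]=[N+:2]=[N-:9]`? As drawn, from left to right, this step is a [3,3]-sigmatropic shift of an allylic azide (Winstein rearrangement). The two sides of this step are mirror images of one molecule, which a drawing without stereo marks does not show: the step is degenerate. You make N4-C7 and you break N9-C8. What does the reactant look like around those atoms? You have a six-membered carbon ring, and in it C5 carries a trifluoromethoxy group through its oxygen. C5 is double-bonded to C7, and C7 bears one hydrogen. C5 is also joined to C8, which bears one hydrogen and the azide group through N9. Three methylene groups link C7 and C8 along the rest of the ring. Now read the azide chain from the ring: N9, then the positively charged N2, then N4, the end atom with the negative formal charge. Which ring bond becomes the double bond? C5-C7 drops to a single bond and C8-C5 rises to a double bond. In the product, C7 bears one hydrogen and the azide group through N4, and C8 bears one hydrogen. And the end atom of the chain there? It is N9, with the negative formal charge. Every barrier is taken from the reactant at its lowest located minimum; the barriers told here are electronic energies, all at B3LYP-D3(BJ)/def2-SVP; the geometries are those optimised in the gas phase, and a solvent model enters by single-point energies on them. From the gas phase to a conductor-like polarizable continuum model of toluene this step's barrier goes from 25.9 kcal/mol to 24.7 kcal/mol; the shift with the change of medium is -1.2 kcal/mol. Among the steps counted for the class, 140 in all, this change of medium moves the barrier by -0.9 kcal/mol in the median; -1.4 kcal/mol to -0.4 kcal/mol covers eight of ten steps; this step is not one of the counted; it lies within that span; this step carries the note above, and most steps with such a note were left out of such counts. For a further step that belongs to this class, the barrier in the gas phase less 0.9 kcal/mol serves as the estimate of the one in the conductor-like model of toluene; the margin that goes with the estimate is 0.5 kcal/mol, the span's greatest distance from the median; the margin tells how well the one medium's barrier can stand in for the other's, nothing on the continuum model's accuracy; with 0.5 kcal/mol of margin on 0.9 kcal/mol, eight cases of ten share the sign of the shift, while its size runs from -1.4 kcal/mol to -0.4 kcal/mol. This step's barrier by the rule is 25.9 kcal/mol less 0.9 kcal/mol, which is 25.0 kcal/mol; the barrier computed in the conductor-like model of toluene is 24.7 kcal/mol; the two lie 0.3 kcal/mol apart, inside the margin; had nothing been taken off, 1.2 kcal/mol would lie between the two.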